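`C[Si](C)(C)[N:1]=[N+:9]=[N-:4].CC(=O)[C:6](C)=[CH2:8]`

The ring in which everything happens has five atoms: N1, N9 and N4 from the azide, C6 and C8 from the enone. The azide is `C[Si](C)(C)[N:1]=[N+:9]=[N-:4]`, with the trimethylsilyl group on N1, the formally positive N9 in the middle and the formally negative N4 at the open end. Its partner is `CC(=O)[C:6](C)=[CH2:8]`, where C8 is the methylene end of the alkene and C6 carries both a methyl group and the acetyl group. The product, `CC(=O)[C@@:6]1(C)[N:4]=[N:9][N:1]([Si](C)(C)C)[CH2:8]1`, is a five-membered ring holding three nitrogens in a row.

Reading the two drawings side by side gives the bookkeeping. N1-C8 forms, which joins the silylated nitrogen to the methylene carbon. N4-C6 forms, which joins the terminal nitrogen to the substituted carbon and makes C6 a stereocentre. C8-C6 drops to a single bond. N1-N9 drops to a single bond as well. The double bond that stays in the product ring lies between N9 and N4. In the transition state the enone is s-cis.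

That leaves the things a drawing cannot tell. Where do the four atoms of the two new bonds stand at the reactant end of the path, and what has the energy done by then? Where along the path does the top of the hill lie, and how high is it? Do the bond changes come in one go or in separate stages? And what does the ring look like when it is almost closed?

Two conventions are needed for the walk. On the energies, the level is B3LYP-D3(BJ)/def2-SVP in the gas phase and the energies are given in electronic energy, unless something else is named; a barrier is counted from the complex of the two partners. On the electronic bookkeeping, the charges are IAO charges and the bond orders are of Wiberg's kind, in the IAO basis.

Start at the reactant end and look at the two gaps that have to close, nitrogen to carbon on each side of the ring: at 2% of the stretch of the path in which the bonds change the electronic energy at B3LYP-D3(BJ)/def2-SVP in the gas phase is 10.1 kcal/mol above the complex of the two partners, with N1-C8 at 2.46 Å (bond order 0.08), N4-C6 at 2.65 Å (0.04).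

The next thing to look for is the summit. According to the calculation, the transition state lies at 44% of the stretch of the path in which the bonds change, and judged by how far the bond changes have come, the transition state is early. The height of that summit is a barrier in electronic energy above the complex of the two partners at B3LYP-D3(BJ)/def2-SVP in the gas phase that comes to 22.3 kcal/mol. A single-point energy on the same geometries yields a barrier in electronic energy above the complex of the two partners at ωB97M-V/def2-TZVP//B3LYP-D3(BJ)/def2-SVP in the gas phase that comes to 24.9 kcal/mol.

How do the two new bonds share out the path? For the bond to the methylene carbon, N1-C8 reaches half of its change at 47% of the stretch of the path in which the bonds change. For the bond to the substituted carbon, N4-C6 reaches half of its change at 58% of that stretch. As for the overall form of the process, along the path the bonds change in one stage.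

What remains is the product end, where the same two nitrogen-carbon contacts are the thing to inspect once more, now as sides of the ring: at 96% of the stretch of the path in which the bonds change the electronic energy at B3LYP-D3(BJ)/def2-SVP in the gas phase is 4.2 kcal/mol below the complex of the two partners, with N1-C8 at 1.51 Å (bond order 0.94), N4-C6 at 1.67 Å (0.84).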